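The reactant `C[C@H]1[NH:6][C@H:3]1[CH2:1][CH:9]=O` is an aziridine. The ring nitrogen N6 carries a hydrogen, one ring carbon carries a methyl group, and the other ring carbon, C3, carries a side chain made of the methylene C1 and the aldehyde carbon C9. The product `[CH2:1]=[CH:3][C@@H](C)[NH:6][CH:9]=O` is a single molecule in which N6 bears the formyl group and a vinyl group stands where the side chain was. Setting the two drawings side by side gives the list of changes. N6-C9 forms. C1-C9 breaks. N6-C3 breaks, so the three-membered ring is gone in the product. C3-C1 rises to a double bond. The four reacting atoms N6, C3, C1 and C9 make up a ring of four atoms at the transition state.

What would one expect from the drawings alone? The forecaster reasoned that a shift within four centres should be costly. It expected the opening of the small ring to soften this cost, and it thought that the nitrogen lone pair should attack the aldehyde carbon readily. It also expected the amide product to lie well below the reactant, which should bring the barrier down further. On geometry, the forecaster argued that the growing nitrogen-carbon contact would weaken C1-C9 directly. It pictured the ring bond N6-C3 as loosened only by the double-bond character that this cleavage would create. The forecaster concluded that C1-C9 should be much stretched, and that N6-C3 should be stretched while keeping more of its bonding.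

The optimised saddle point shows N6-C9 at 1.54 Å and C1-C9 at 1.82 Å and N6-C3 at 1.81 Å at the transition state. For reference, the calculation gives C1-C9 measuring 1.50 Å in the reactant as the data set optimised it and N6-C3 measuring 1.46 Å. On the carbon-carbon distance, the blind forecast of 2.10 Å for C1-C9 at the transition state came out 0.28 Å too long. On the ring bond, the forecast of 1.90 Å for N6-C3 came out 0.09 Å too long, which counts as a hit.

Distances alone do not say how far each bond has come, and bond orders are needed for that question. Throughout, charges are IAO charges and bond orders are Wiberg bond orders in the IAO basis, at B3LYP-D3(BJ)/def2-SVP on the data set's geometries. On the bond being made, N6-C9 stands at 66% of its change in bond order at the transition state. For the other two bonds, C1-C9 stands at 43% of its change in bond order, and N6-C3 stands at 52% of its change in bond order. Comparing the acyl carbon's two partners, at the transition state, C1-C9 is less advanced than N6-C9. On the two cleavages, the blind forecast that C1-C9 would be further along than N6-C3 at the transition state has the numbers leaning against it: they put N6-C3 ahead, though not by enough on every measure for a firm call. The remaining member of the four-atom ring appears as C3-C1 with a bond order of 1.25 at the transition state. On the position of the structure between the two sides, the saddle point is central, and the calculation gives a synchronicity of 0.89 at the transition state.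

How high does this four-atom arrangement stand? A convention comes first: unless something else is named, an energy here is an electronic energy at ωB97X-D3/def2-TZVP in the gas phase, and a barrier is counted from the reactant as the data set optimised it. The energies at ωB97X-D3/def2-TZVP are those of the data set of Grambow, Pattanaik and Green; the set checked that the motion of the imaginary mode fits the bonds that change and reports no path followed down from the saddle point; bond orders, charges and any energy named at B3LYP-D3(BJ)/def2-SVP are ours, on the data set's geometries. The calculation gives a barrier of 52.6 kcal/mol in electronic energy at ωB97X-D3/def2-TZVP in the gas phase (above the reactant as the data set optimised it). Against this value, the blind forecast of 42.0 kcal/mol for the barrier in electronic energy at ωB97X-D3/def2-TZVP in the gas phase (above the reactant as the data set optimised it) came out 10.6 kcal/mol too low. For the two sides the calculation gives a reaction energy of -18.2 kcal/mol in electronic energy at ωB97X-D3/def2-TZVP in the gas phase (between the two sides as the data set optimised them). The back reaction, from the formamide to the aziridine aldehyde, faces a reverse barrier of 70.9 kcal/mol in electronic energy at ωB97X-D3/def2-TZVP in the gas phase (above the product as the data set optimised it).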